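The bonds at stake stand in the reaction `C/[N:9]=[C:1](\C)[CH-:4][N+:2]#[C:3]c1ccc(Br)cc1>>C[n:9]1[c:1](C)[cH:4][n:2][c:3]1-c1ccc(Br)cc1`. One bond forms, C3-N9, and none breaks outright. N9 carries a methyl group and is drawn double to C1, which carries a second methyl group. C3 carries the bromophenyl group and is drawn triple to N2. C1 and N2 are both joined to C4, the carbon with the formal negative charge, and N2 holds the formal positive charge. Reading along the chain gives N9, C1, C4, N2, C3, and the new bond joins its two ends, so a ring closes. The ring of the product has five atoms, and the product carries no formal charges. In a drawing of that ring with localised bonds, C4-C1 rises to a double bond, C1-N9 drops to a single bond, and C3-N2 passes from triple to double.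

The step drawn here, read from left to right, is a ring closure of a C-imidoyl nitrile ylide to an imidazole.

Three questions stand open. How high is the barrier to this closure? From which point is it counted? How far does the number move when the same structures are taken to other levels?

A number needs its convention, and unless something else is named, an energy here is an electronic energy at ωB97M-V/def2-TZVP on geometries from B3LYP-D3(BJ)/def2-SVP in the gas phase, and a barrier is counted from the reactant at its lowest located minimum. The closure of C3-N9 then costs a barrier of 2.3 kcal/mol in electronic energy above the reactant at its lowest located minimum at ωB97M-V/def2-TZVP//B3LYP-D3(BJ)/def2-SVP in the gas phase.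

The second question concerns the zero of the count. The reactant is a single molecule, so no separated partners and no complex enter it. The path, however, starts from a minimum of its own. Counted from that point, the saddle carries a barrier of 2.3 kcal/mol in electronic energy above the minimum at the reactant end of the path at ωB97M-V/def2-TZVP//B3LYP-D3(BJ)/def2-SVP in the gas phase.

The third question takes the structures unchanged through a series of levels. Keeping the structures of the saddle point and of the minima on both sides as B3LYP-D3(BJ)/def2-SVP gave them, the barrier in electronic energy above the reactant at its lowest located minimum in the gas phase is 1.3 kcal/mol at B3LYP-D3(BJ)/def2-SVP, 1.5 kcal/mol at B3LYP-D3(BJ)/def2-TZVP, 1.2 kcal/mol at M06-2X/def2-TZVP, 1.0 kcal/mol at PBE0-D3(BJ)/def2-TZVP and 2.3 kcal/mol at ωB97M-V/def2-TZVP.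

Three of these levels can also be set one by one against the level that supplied the geometries. In electronic energy in the gas phase, the change from B3LYP-D3(BJ)/def2-SVP to B3LYP-D3(BJ)/def2-TZVP//B3LYP-D3(BJ)/def2-SVP moves the barrier, counted from the reactant at its lowest located minimum, by 0.2 kcal/mol, which counts as about the same. Next, in electronic energy in the gas phase, the change from B3LYP-D3(BJ)/def2-SVP to M06-2X/def2-TZVP//B3LYP-D3(BJ)/def2-SVP moves the barrier, counted from the reactant at its lowest located minimum, by 0.1 kcal/mol, which counts as about the same. In the third comparison, in electronic energy in the gas phase, the change from B3LYP-D3(BJ)/def2-SVP to PBE0-D3(BJ)/def2-TZVP//B3LYP-D3(BJ)/def2-SVP moves the barrier, counted from the reactant at its lowest located minimum, by 0.3 kcal/mol, which counts as about the same.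

Beyond the saddle point lies the neutral ring of the product, `Cc1cnc(-c2ccc(Br)cc2)n1C`, with the charges of the drawn reactant gone. The step has a reaction energy of -60.7 kcal/mol in electronic energy between the minima at the two ends of the path at B3LYP-D3(BJ)/def2-SVP in the gas phase. The closure shows a reaction energy of -67.3 kcal/mol in electronic energy between the minima at the two ends of the path at ωB97M-V/def2-TZVP//B3LYP-D3(BJ)/def2-SVP in the gas phase.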